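`CO[C:4]([O:6][CH2:3][C:8](C(F)F)=[CH2:2])=[S:7]`

Which bonds change in this step, and what margin do I keep for a further step of its class?

Begin at the reacting atoms: C4 carries a methoxy group, and C8, bonded to both C2 and C3, carries a difluoromethyl group, in the reaction as drawn, `CO[C:4]([O:6][CH2:3][C:8](C(F)F)=[CH2:2])=[S:7]>>CO[C:4](=[O:6])[S:7][CH2:2][C:8](C(F)F)=[CH2:3]`.

The step drawn here, read from left to right, is a [3,3] rearrangement of an O-allylic thiono compound to the S-allylic thiolo compound, drawn as one step.

On the left stands `[CH2:2]=[C:8]([CH2:3][O:6][C:4](=[S:7])OC)C(F)F`. Its C4 is double-bonded to S7 and single-bonded to O6. O6 carries the methylene carbon C3, which is joined to C8, and C8 is double-bonded to the terminal methylene carbon C2.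

On the right stands `[CH2:3]=[C:8]([CH2:2][S:7][C:4](=[O:6])OC)C(F)F`. S7-C2 is the new bond, so the sulfur now carries the methylene carbon C2, and O6-C3 is gone. C4-O6 rises to a double bond and S7-C4 drops to a single bond, which leaves C4 with a double bond to oxygen and a single bond to sulfur. In the chain, C3-C8 rises to a double bond and C8-C2 drops to a single bond, and C3 is now the terminal methylene carbon.

All energies are electronic energies in the gas phase; reaction energies are differences between the reactant and the product, each at its lowest located minimum; both levels are run on one set of geometries, from B3LYP-D3(BJ)/def2-SVP.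

At M06-2X/def2-TZVP this step's reaction energy is -14.9 kcal/mol; at ωB97M-V/def2-TZVP it is -16.3 kcal/mol: a shift of -1.4 kcal/mol.

In this class, with 344 steps counted, the median shift is -1.4 kcal/mol and eight of ten fall between -1.8 kcal/mol and -1.1 kcal/mol; among those counted, this step lies inside that span.

For a further step of this class, its reaction energy at M06-2X/def2-TZVP less 1.4 kcal/mol stands for the one at ωB97M-V/def2-TZVP, with a margin of 0.4 kcal/mol, as far as that span reaches from the median; it is the shift's spread that the margin measures: how near either level comes to the true value is another matter.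

On this step -14.9 kcal/mol less 1.4 kcal/mol gives -16.3 kcal/mol, which is the value computed at ωB97M-V/def2-TZVP to the tenth.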